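In `Cl[C:6]#[N+:2][N-:1]c1ccccc1.CS(=O)(=O)[C:3](C)=[CH2:4]>>CS(=O)(=O)[C@@:3]1(C)[C:6](Cl)=[N:2][N:1](c2ccccc2)[CH2:4]1`, C3 carries a methyl group and a methylsulfonyl group, C4 is a bare methylene end, C6 carries chlorine and N1 carries a phenyl group. The second member swaps one group: its alkene is `[CH2:4]=[C:3](C)CC`, with an ethyl group where the methylsulfonyl group stood. All else is alike. Two bonds form, C6-C3 and N1-C4, and the product holds a five-membered ring. The varied group therefore sits directly on an atom that gains a bond.

What should that swap do? The forecaster expected the ethyl member's barrier to rest mainly on the cost of bending the dipole and pyramidalizing the alkene carbons. The forecaster reasoned that the methylsulfonyl group would pull down the vacant level of the alkene and narrow its gap to the occupied orbital of the dipole. The forecaster thought the sulfonyl oxygens would also take up charge building on the alkene skeleton. Against this, part of the gain should be spent at C3, and the orbital coefficients should point to the other orientation. The forecaster concluded that the methylsulfonyl member would have the lower barrier by a limited gap.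

Unless something else is named, barriers are counted from the separated molecules and given in electronic energy, in the gas phase, at ωB97M-V/def2-TZVP//B3LYP-D3(BJ)/def2-SVP. The blind forecast that the methylsulfonyl member would have the lower barrier holds: the barrier in electronic energy above the separated molecules at ωB97M-V/def2-TZVP//B3LYP-D3(BJ)/def2-SVP in the gas phase for the methylsulfonyl member, -0.4 kcal/mol, is lower than that for the ethyl member, 5.4 kcal/mol. On the width of the gap, the blind forecast of 2.5 kcal/mol for the gap by which the methylsulfonyl member would lie below the other, both barriers taken in electronic energy above the separated molecules at ωB97M-V/def2-TZVP//B3LYP-D3(BJ)/def2-SVP in the gas phase, came out 3.3 kcal/mol too small.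

How do the two members stand side by side? In the calculation, the barrier in electronic energy above the separated molecules at ωB97M-V/def2-TZVP//B3LYP-D3(BJ)/def2-SVP in the gas phase of the methylsulfonyl member lies 5.8 kcal/mol below that of the ethyl member.

What do the two transition states look like? Bond orders are Wiberg bond orders in the IAO basis, at B3LYP-D3(BJ)/def2-SVP. The varied group stands on C3. The bond to look at is C6-C3, then N1-C4. For these bonds, the two members are about the same in the mean share of their change in bond order that the two forming bonds have made, the share of its change in bond order that C6-C3 has made and the share of its change in bond order that N1-C4 has made, all at the transition state.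

Where on the path does the saddle point lie? The transition state is early in both members.

How evenly do the two new bonds form? At the transition state of the methylsulfonyl member, N1-C4 and C6-C3 are about equally far along. Put as one number for each member, the synchronicity at the transition state of the ethyl member, 0.93, is smaller than that at the transition state of the methylsulfonyl member, 0.99.

Where does the step end? Both members arrive at the five-membered ring, and the reaction energy in electronic energy between the separate, relaxed molecules of the two sides at ωB97M-V/def2-TZVP//B3LYP-D3(BJ)/def2-SVP in the gas phase for the methylsulfonyl member, -74.4 kcal/mol, is higher than that for the ethyl member, -76.8 kcal/mol.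

One further pair of barriers remains. The barrier in electronic energy above the separated molecules at B3LYP-D3(BJ)/def2-SVP in the gas phase for the ethyl member, 0.8 kcal/mol, is higher than that for the methylsulfonyl member, -6.9 kcal/mol.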